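`CC(=O)[C@@H:1]1[CH:9]=[CH:5][CH2:8][N:6]=[N:7]1>>CC(=O)/[CH:1]=[CH:9]\[CH:5]=[CH2:8].[N:6]#[N:7]`

`C[C@H:1]1[CH:9]=[CH:5][CH2:8][N:6]=[N:7]1>>C/[CH:1]=[CH:9]\[CH:5]=[CH2:8].[N:6]#[N:7]`

The two reactions shown share their class: either one, taken from left to right as drawn, is a retro-Diels-Alder loss of dinitrogen from a 3,6-dihydropyridazine to a diene.

The single change between the two members is the group on C1: an acetyl group in the acetyl member, a methyl group in the methyl member. The left-hand side of each reaction is one molecule, a six-membered ring of four carbon atoms and two nitrogen atoms. The right-hand side is two molecules, dinitrogen and an open-chain diene. In both reactions C1-N7 and C8-N6 break, and the ring is gone. C1-C9 rises to a double bond, C5-C8 rises to a double bond, C9-C5 drops to a single bond, and N6-N7 rises to a triple bond. On the left-hand side the changed group stands on C1, the atom that carries the bond to N7. On the right-hand side it stands on the same atom, at one end of the diene, with C8 at the other end.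

A reaction energy is, for both members, the difference between the separate, relaxed molecules of the two sides, left-hand side subtracted from right-hand side; lower means further towards the negative; at 1.0 kcal/mol or less apart, two reaction energies are too close to call; neither the kind of energy nor the medium changes: each number is an electronic reaction energy in the gas phase; structures are not part of the comparison: reactants and products are those optimised at B3LYP-D3(BJ)/def2-SVP for both levels.

At B3LYP-D3(BJ)/def2-SVP the acetyl member shows a reaction energy of -35.2 kcal/mol, the methyl member one of -33.0 kcal/mol, so that the acetyl member lies 2.2 kcal/mol lower.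

At ωB97M-V/def2-TZVP the reaction energy of the acetyl member is -38.0 kcal/mol and that of the methyl member -37.3 kcal/mol: too close to call, the difference being 0.7 kcal/mol.

The methyl member's reaction energy less the acetyl member's equals the energy of an exchange on paper, in which the methyl member's reaction runs forwards and the acetyl member's backwards.

The shifts from B3LYP-D3(BJ)/def2-SVP to ωB97M-V/def2-TZVP are -2.8 kcal/mol (the acetyl member) and -4.3 kcal/mol (the methyl member): the difference goes from +2.2 kcal/mol to +0.7 kcal/mol, a change of 1.5 kcal/mol.

From 253 reactions of this class 315 pairs were formed and counted: by size, reaction energies shift by 4.5 kcal/mol in the median and differences change by 0.5 kcal/mol; eight in ten differences change by no more than 1.2 kcal/mol; for the 240 pairs that can be ranked at B3LYP-D3(BJ)/def2-SVP, the ranking at ωB97M-V/def2-TZVP is the same in 201, reversed in none and too close to call in 39; this pair was itself counted.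

For a pair of the class that was not counted, the difference at ωB97M-V/def2-TZVP can be put equal to the one at B3LYP-D3(BJ)/def2-SVP, a rule that is off by 1.2 kcal/mol or less eight times out of ten; the lower member stays the lower in 201 of 240 pairs that can be ranked; the 0.5 kcal/mol of a difference compares with 4.5 kcal/mol for a reaction energy on its own: at least double; the 1.2 kcal/mol reflects how the differences scatter, not how accurate either level is.

Held against that rule, this pair's difference changes by 1.5 kcal/mol, outside the rule's 1.2 kcal/mol; at B3LYP-D3(BJ)/def2-SVP the lower reaction energy belongs to the acetyl member; at ωB97M-V/def2-TZVP the call is too close.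

How often such an estimate holds was counted on some computed cases of the class; for further cases it may hold less often.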